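The question is what changes at the labelled atoms in `c1ccc([C@@H:7]2[CH:9]=[CH:2][S:4]2)cc1>>c1ccc(/[CH:7]=[CH:9]/[CH:2]=[S:4])cc1`, and where the barrier of this step stands among those of its class. The phenyl group sits on C7, which also carries one hydrogen and is a stereocentre as drawn. The ring of the reactant has four members: S4, C2, C9 and C7. C2 and C9 each carry one hydrogen and share the double bond of the ring, while S4 is bonded to C2 and C7 and carries nothing else. The step drawn here, read from left to right, is a four-electron ring opening of a 2H-thiete. The one bond that breaks is S4-C7, and this opens the ring. C2-C9 drops to a single bond. C9-C7 rises to a double bond, and S4-C2 rises to a double bond as well. The product `[S:4]=[CH:2]/[CH:9]=[CH:7]/c1ccccc1` is an open chain: the stereocentre at C7 is gone, the new double bond at C7 is drawn with the phenyl group and C2 on opposite sides, and S4 is a terminal sulfur bound to C2 alone. The geometries come from B3LYP-D3(BJ)/def2-SVP; the barriers, electronic energies in the gas phase, count from the reactant at its lowest located minimum. From B3LYP-D3(BJ)/def2-SVP to B3LYP-D3(BJ)/def2-TZVP this step's barrier goes from 14.3 kcal/mol to 14.0 kcal/mol: by -0.3 kcal/mol. In its class the 106 steps computed alike have a median move of 0.0 kcal/mol; the middle eight tenths reach from -0.3 kcal/mol to +0.6 kcal/mol: this step lies at the lower edge of that span. In the median the class hardly moves, by 0.0 kcal/mol: what matters is the allowance; take what B3LYP-D3(BJ)/def2-SVP gives for the barrier of a next step computed alike, add the class's median, and the result estimates the B3LYP-D3(BJ)/def2-TZVP barrier within an allowance of 0.6 kcal/mol: eight of ten or more of the steps counted came within the allowance. Before anything is added, this step's two barriers stand 0.3 kcal/mol apart; adding the median gives 14.3 kcal/mol and leaves 0.3 kcal/mol: within the allowance. This step belongs to the 106 steps counted. On the same geometries the more reliable ωB97M-V/def2-TZVP gives this step a barrier of 21.9 kcal/mol.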